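Look at what hangs on the reacting atoms in `Fc1ccccc1[C:9](=[CH2:4])[N-:7][N+:6]#[C:3]c1ccccc1>>Fc1ccccc1[C:9]1=[N:7][N:6]=[C:3](c2ccccc2)[CH2:4]1`. C9 carries a phenyl ring with a fluorine on the ring carbon next to the point of attachment. C3, at the other end of the chain, carries a plain phenyl group. C4 is a methylene end with its two hydrogens and no other group. N6 and N7 carry no group at all: each is bonded only to its neighbours in the chain.

The step drawn here, read from left to right, is a 1,5-electrocyclisation of an N-vinyl nitrile imine.

As a synthetic chemist, I start by tracing the skeleton on the left. It is an open chain of five atoms: C4, C9, N7, N6, C3. C4 is double-bonded to C9, C9 is single-bonded to N7, N7 is single-bonded to N6, and N6 is triple-bonded to C3. N7 carries a formal minus charge and N6 a formal plus charge, so the molecule is neutral overall.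

The right side holds the same five atoms as a five-membered ring, with no formal charges. The fluorophenyl ring is still on C9 and the phenyl group is still on C3. C4 is now a ring methylene, bonded to both of those carbons.

Now the bookkeeping. C3-C4 forms, joining the two ends of the chain, so the ring closes. That is the one new bond, and nothing breaks outright in the drawing. The other changes are changes of order. C9-C4 drops to a single bond. N7-C9 rises to a double bond. C3-N6 is drawn triple on the left and double on the right. The link between the two nitrogens is drawn single on both sides.

In curved arrows, a lone pair of N7 goes into N7-C9, the pair taken from C9-C4 goes into C3-C4, and one pair of C3-N6 goes onto N6 as a lone pair. That clears both formal charges and leaves the ring with two carbon-nitrogen double bonds, one on each side of the nitrogen pair.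

How far a bond has come means the share that it has made of its change in Wiberg bond order between the path's two ends; energies are electronic, at B3LYP-D3(BJ)/def2-SVP, in the gas phase, counted from the minimum at the reactant end of the path. The barrier comes to 15.9 kcal/mol, the reaction energy to -43.9 kcal/mol. The saddle point has C3-C4 at 2.42 Å (bond order 0.31). There the forming bond has come 26% of its way; in its class, 104 steps computed alike, the median is 26% and eight of ten lie between 25% and 28%: this step lies at that median. Halved at the median of their reaction energies, -39.9 kcal/mol, these steps show a median of 26% at the saddle points of the more downhill half and of 27% in the other half: within a point of each other: in this class the two halves do not part; this step is of the more downhill half. Beside two other classes computed alike, from the most downhill on, each with its median reaction energy and the median of how far the bonds have come at its saddle points: this step's own class, 104 steps: -39.9 kcal/mol, 26%; 151 steps of the kind a transfer of two hydrogens from an amine borane to a carbonyl group: -16.4 kcal/mol, 38%; 53 steps of the kind a [2+2] cycloreversion of a 4-alkylidene beta-lactone to two ketenes: +24.5 kcal/mol, 57%. Within 2 points of the median of this step's class: there lie eight of ten or more of its steps, and so much a next step of the class has to allow for. On the same geometries the more reliable ωB97M-V/def2-TZVP gives this step a reaction energy of -54.5 kcal/mol. At ωB97M-V/def2-TZVP the median reaction energy for this step's class would be about -51 kcal/mol in place of -39.9 kcal/mol.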